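In `CCOC[CH:8]=[O+:6][BH3-:9]>>CCOC[CH2:8][O:6][BH2:9]`, one bond has to be made, H9-C8, and one has to be broken, B9-H9. The step drawn here, read from left to right, is a hydride shift from boron to carbon in the Lewis adduct of a borane and a carbonyl compound. On the left stands ethoxyacetaldehyde with borane attached at its carbonyl oxygen: O6 is bonded to B9 and doubly bonded to C8, and it carries the formal positive charge. B9 carries the formal negative charge and three hydrogens, H9 among them. C8 carries one hydrogen and a methylene group, and that methylene group bears the ethoxy oxygen. On the right stands a neutral alkoxyborane, in which neither O6 nor B9 carries a formal charge. H9 passes from B9 to C8, where the new bond H9-C8 stands. C8 now has two hydrogens, and B9 has two. C8-O6 drops to a single bond, and O6 links C8 to B9 in this product. Reaction energies are differences between the reactant and the product, each at its lowest located minimum; electronic energies in the gas phase are used throughout; one set of geometries, optimised at B3LYP-D3(BJ)/def2-SVP, serves both levels. This step's reaction energy is -38.6 kcal/mol at B3LYP-D3(BJ)/def2-SVP and -37.8 kcal/mol at B3LYP-D3(BJ)/def2-TZVP, a shift of +0.8 kcal/mol. In this class, with 253 steps counted, the median shift is +1.1 kcal/mol, with eight of ten between +0.3 kcal/mol and +1.5 kcal/mol; among those counted, this step lies inside that span. For a further step of this class, the reaction energy at B3LYP-D3(BJ)/def2-TZVP is estimated as the one at B3LYP-D3(BJ)/def2-SVP plus 1.1 kcal/mol; 0.8 kcal/mol is the margin, as far as that span reaches from the median; such a margin covers the move from one level to the other and says nothing of the error left at the second. This step by the rule: -38.6 kcal/mol plus 1.1 kcal/mol comes to -37.5 kcal/mol, where B3LYP-D3(BJ)/def2-TZVP gives -37.8 kcal/mol; the difference, 0.3 kcal/mol, is inside the margin.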